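`FC(F)(F)[C:9](=[N+:2]=[N-:1])/[CH:7]=[N:8]/C1CC1`

A: One bond to make, N8-N1, and none to break as drawn: `FC(F)(F)[C:9](=[N+:2]=[N-:1])/[CH:7]=[N:8]/C1CC1>>FC(F)(F)[c:9]1[n:2][n:1][n:8](C2CC2)[cH:7]1`.

B: What class of step is that?

A: The step drawn here, read from left to right, is a ring closure of an alpha-diazoimine to a 1,2,3-triazole.

B: Read the atoms for me.

A: The product ring has five atoms: N8, N1, N2, C9 and C7. N8 carries the cyclopropyl ring and C9 the trifluoromethyl group. In the open chain, N1 is the terminal nitrogen of the diazo unit, and N8 is the imine nitrogen, joined to C7 by a double bond.

B: Where do the structures come from?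

A: The saddle point and the minima on both sides were optimised at B3LYP-D3(BJ)/def2-SVP, in gas phase. Every other level is a single point on those structures.

B: What is open, then? How high is the barrier to forming N8-N1, and how far does that number differ from level to level?

A: What follows is electronic energy at B3LYP-D3(BJ)/def2-SVP in the gas phase, with each barrier counted from the reactant at its lowest located minimum, wherever nothing else is named. I take the differences first, one level at a time.

B: Begin with a change of basis set alone.

A: Going from B3LYP-D3(BJ)/def2-SVP to B3LYP-D3(BJ)/6-31G(d)//B3LYP-D3(BJ)/def2-SVP, in electronic energy in the gas phase, moves the barrier, counted from the reactant at its lowest located minimum, by 0.2 kcal/mol: the two values count as about the same.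

B: Now another functional on that same basis set.

A: Going from B3LYP-D3(BJ)/def2-SVP to M06-2X/6-31G(d)//B3LYP-D3(BJ)/def2-SVP, in electronic energy in the gas phase, raises the barrier, counted from the reactant at its lowest located minimum, by 3.5 kcal/mol.

B: And the next functional?

A: Going from B3LYP-D3(BJ)/def2-SVP to ωB97M-V/def2-TZVP//B3LYP-D3(BJ)/def2-SVP, in electronic energy in the gas phase, raises the barrier, counted from the reactant at its lowest located minimum, by 2.5 kcal/mol.

B: The remaining pair differs in basis set alone.

A: Going from B3LYP-D3(BJ)/def2-SVP to ωB97X-D/def2-SVP//B3LYP-D3(BJ)/def2-SVP, in electronic energy in the gas phase, raises the barrier, counted from the reactant at its lowest located minimum, by 1.5 kcal/mol. For its partner, going from B3LYP-D3(BJ)/def2-SVP to ωB97X-D/def2-TZVP//B3LYP-D3(BJ)/def2-SVP, in electronic energy in the gas phase, raises the barrier, counted from the reactant at its lowest located minimum, by 2.9 kcal/mol.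

B: Now the barriers themselves, in the same order of levels.

A: Level after level on the same structures (the saddle point and the minima on both sides, from B3LYP-D3(BJ)/def2-SVP), the barrier in electronic energy above the reactant at its lowest located minimum in the gas phase reads 6.6 kcal/mol at B3LYP-D3(BJ)/def2-SVP, 6.4 kcal/mol at B3LYP-D3(BJ)/6-31G(d), 10.1 kcal/mol at M06-2X/6-31G(d), 9.1 kcal/mol at ωB97M-V/def2-TZVP, 8.1 kcal/mol at ωB97X-D/def2-SVP and 9.5 kcal/mol at ωB97X-D/def2-TZVP.

B: And the reaction energies, in that order again?

A: The step carries a reaction energy of -20.7 kcal/mol at B3LYP-D3(BJ)/def2-SVP in the gas phase, in electronic energy, between the reactant and the product, each at its lowest located minimum, and beside it stands a reaction energy of -21.3 kcal/mol at B3LYP-D3(BJ)/6-31G(d)//B3LYP-D3(BJ)/def2-SVP in the gas phase, in electronic energy, between the reactant and the product, each at its lowest located minimum. Then comes a reaction energy of -25.8 kcal/mol at M06-2X/6-31G(d)//B3LYP-D3(BJ)/def2-SVP in the gas phase, in electronic energy, between the reactant and the product, each at its lowest located minimum, and then a reaction energy of -25.1 kcal/mol at ωB97M-V/def2-TZVP//B3LYP-D3(BJ)/def2-SVP in the gas phase, in electronic energy, between the reactant and the product, each at its lowest located minimum. The remaining pair has a reaction energy of -26.7 kcal/mol at ωB97X-D/def2-SVP//B3LYP-D3(BJ)/def2-SVP in the gas phase, in electronic energy, between the reactant and the product, each at its lowest located minimum and a reaction energy of -24.4 kcal/mol at ωB97X-D/def2-TZVP//B3LYP-D3(BJ)/def2-SVP in the gas phase, in electronic energy, between the reactant and the product, each at its lowest located minimum.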